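Student: When this four-membered ring with a chlorine on it opens, the new alkene can come out as E or as Z; how high is the barrier to each?

Tutor: Let us begin with what the two paths share, and that is the starting structure, `O=[C:2]1[CH:8]=[C:5](c2ccccc2F)[C@H:7]1Cl`. The molecule has a four-membered ring. Going round it, C2 is the carbonyl carbon, C8 carries one hydrogen, C5 carries the fluorophenyl group, and C7 carries a hydrogen and the chlorine. C8 and C5 are joined by the double bond of the ring, and C7 is bonded back to C2.

Here is the reaction as drawn for one of the two paths: `O=[C:2]1[CH:8]=[C:5](c2ccccc2F)[C@H:7]1Cl>>O=[C:2]=[CH:8]/[C:5](c1ccccc1F)=[CH:7]\Cl`. One bond breaks, C2-C7, and the ring opens to a chain. Along that chain, C2-C8 rises to a double bond, C5-C7 rises to a double bond, and C8-C5 drops to a single bond. The chlorine stays on C7 and the fluorophenyl group stays on C5 throughout. C7 is a stereocentre in the reactant, and in the product it is an alkene carbon.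

Those bond changes are the same on both paths. What differs is the arrangement around the new double bond between C5 and C7. One path ends in the Z-alkene, `O=C=C/C(=C/Cl)c1ccccc1F`. The other ends in the E-alkene, `O=C=C/C(=C\Cl)c1ccccc1F`.

We have two routes, then, with one set of bond changes, and the open questions are plain. How high is the barrier on each path? How far apart are the two barriers? Do the two transition states differ in the length of the breaking bond, or in the charge on its two carbons? And what of the two products?

Two conventions come before any answer. On terms, by bond order is meant the Wiberg bond order in the IAO basis, by charge the IAO charge, at B3LYP-D3(BJ)/def2-SVP. As for the energies, here the level is ωB97M-V/def2-TZVP//B3LYP-D3(BJ)/def2-SVP in the gas phase, energies are told in electronic energy and a barrier is measured from the reactant at its lowest located minimum, save where something else is named.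

Each path leads from the same reactant to its own transition state, where C2-C7 is the bond being broken. Set the two saddle points side by side, and going from the Z-alkene path to the E-alkene path raises the barrier in electronic energy above the reactant at its lowest located minimum at ωB97M-V/def2-TZVP//B3LYP-D3(BJ)/def2-SVP in the gas phase by 9.0 kcal/mol, from 28.1 kcal/mol to 37.1 kcal/mol. With both barriers in hand, the verdict can stand: the Z-alkene path is favoured over the E-alkene path, of the paths computed.

Now look at the transition states themselves. How far along its path does each one lie? In the calculation, the transition state is late in both paths. Where does the breaking bond stand, and what charge do its two carbons carry? Comparing the optimised structures, the two paths are about the same in the C2-C7 distance, the charge on C2 and the charge on C7, all at the transition state.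

What then of the products? Each comes from the same bond changes, and they differ in the arrangement at C5-C7. From the computed structures of reactant and products, the reaction energy in electronic energy between the reactant and the product, each at its lowest located minimum at ωB97M-V/def2-TZVP//B3LYP-D3(BJ)/def2-SVP in the gas phase on the E-alkene path, 1.8 kcal/mol, is lower than that on the Z-alkene path, 5.0 kcal/mol.

You may also want to weigh how far the gap hangs on the level, and one comparison remains for that. Set beside the pair you already have, the barrier in electronic energy above the reactant at its lowest located minimum at B3LYP-D3(BJ)/def2-SVP in the gas phase on the Z-alkene path, 25.0 kcal/mol, is lower than that on the E-alkene path, 34.9 kcal/mol.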